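At the reactant end of the path stands an open chain of five atoms with a methyl group at one end and a cyanomethyl group at the other, and the step is drawn as `C[C:7]#[N+:3][N-:5]/[CH:4]=[N:6]/CC#N>>C[c:7]1[n:3][n:5][cH:4][n:6]1CC#N`. The step drawn here, read from left to right, is a ring closure of an N-imidoyl nitrile imine to a 4H-1,2,4-triazole. Reading `C[C:7]#[N+:3][N-:5]/[CH:4]=[N:6]/CC#N` from the left, C7 carries the methyl group and is triply bonded to N3. N3 bears a formal positive charge and is singly bonded to N5, which bears a formal negative charge. N5 is singly bonded to C4, the one carbon of the chain that carries a hydrogen. C4 is doubly bonded to N6, and N6 carries the cyanomethyl group, whose cyano group is drawn alike on both sides of the reaction. On the right, `C[c:7]1[n:3][n:5][cH:4][n:6]1CC#N` holds a five-membered ring with three nitrogen atoms and two carbon atoms, and it carries no formal charges. Going round that ring, the atoms are C7, N3, N5, C4 and N6. The methyl group stands on C7 and the cyanomethyl group on N6, as in the chain. N3 and N5, the atoms with the formal charges in the reactant, are neighbours in the ring. The new bond is C7-N6, which joins the two ends of the chain and closes the ring; the drawing shows no bond breaking.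

Energies and bond orders along this path need a convention. The setting, unless another is named: electronic energy, B3LYP-D3(BJ)/def2-SVP, the gas phase, with a barrier measured from the minimum at the reactant end of the path. The charges are IAO charges and the bond orders are of Wiberg's kind, in the IAO basis. The distance to follow runs between C7 and N6. At 1% of the stretch of the path in which the bonds change, the electronic energy at B3LYP-D3(BJ)/def2-SVP in the gas phase is 6.1 kcal/mol above the minimum at the reactant end of the path, with C7-N6 at 2.58 Å (bond order 0.12). The path has a single stage. How high is the barrier on the way to the C7-N6 bond? The climb comes out as a barrier of 6.6 kcal/mol in electronic energy above the minimum at the reactant end of the path at B3LYP-D3(BJ)/def2-SVP in the gas phase. Beside it stands a barrier of 4.9 kcal/mol in electronic energy above the minimum at the reactant end of the path at ωB97M-V/def2-TZVP//B3LYP-D3(BJ)/def2-SVP in the gas phase. How far has the bond change come at the transition state? Judged by how far the bond change has come at the transition state, 12% (under 40% early, over 60% late), the transition state is early; the per cent of the stretch says where it lies on the way, which is another measure. C7 and N6 are the atoms to look at once more. At 24% of the stretch of the path in which the bonds change, the electronic energy at B3LYP-D3(BJ)/def2-SVP in the gas phase is 6.4 kcal/mol above the minimum at the reactant end of the path, with C7-N6 at 2.34 Å (bond order 0.25). The point at 24% of that stretch is not the path's end: its energy stands 54.8 kcal/mol above the minimum at the product end of the path. The step carries a reaction energy of -48.4 kcal/mol in electronic energy between the minima at the two ends of the path at B3LYP-D3(BJ)/def2-SVP in the gas phase. How far along the stretch does C7-N6 reach the middle of its change? C7-N6 has made half of its change by 57% of the stretch of the path in which the bonds change.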